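Bonds to be made and broken in this step, with the labels on the atoms: `C[CH2:5][NH:1][CH2:9][CH:3](C)O>>C/[CH:5]=[NH+:1]\[CH2-:9].C[CH2:3]O`. Steps of two public data sets, computed anew, with the same pattern of forming, breaking and order-changing bonds between the same elements make up its class.

Note to self on the reactant, `C[CH2:5][NH:1][CH2:9][CH:3](C)O`: one open chain, an amino alcohol, with a secondary amine at N1 and a secondary alcohol at C3. N1 carries its own hydrogen and has two carbon neighbours, C5 and C9. C5 is the methylene carbon of an ethyl group: it bears a methyl group, one plain hydrogen and H5, the hydrogen that gets transferred. C9 is the methylene carbon between N1 and C3. C3 bears a methyl group, the hydroxyl group and one hydrogen, and its fourth bond goes to C9.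

Two bonds break, C3-C9 and C5-H5, and one forms, C3-H5. H5 passes from C5 to C3, and the chain is cut in two between C9 and C3. The oxygen appears in none of the changing bonds. At the saddle point the reacting atoms H5, C3, C9, N1 and C5 form a ring of five atoms.

Two molecules come out. One is ethanol, `C[CH2:3]O`, where C3 bears the former H5 in the position that C9 held. The other is `[CH2-:9]/[NH+:1]=[CH:5]\C`, an azomethine ylide. C5-N1 rises to a double bond. N1 keeps its hydrogen and is formally positive, and C9 is a formally negative methylene end. C9-N1 is drawn as a single bond on both sides. Both charges stand in the same molecule, which is neutral overall.

Both barriers are electronic energies in the gas phase, counted from the minimum at the reactant end of the path, on geometries from B3LYP-D3(BJ)/def2-SVP. 88.4 kcal/mol at M06-2X/def2-TZVP, 88.9 kcal/mol at ωB97M-V/def2-TZVP: this step's barrier moves by +0.5 kcal/mol between the two. That move has a median of +0.4 kcal/mol in its class (79 steps computed alike) and runs from -0.1 kcal/mol to +0.8 kcal/mol in eight of ten: this step lies inside that span. The class's median move, +0.4 kcal/mol, is small: what counts on a next step of this class computed alike is the allowance: the barrier at M06-2X/def2-TZVP with the median added came within 0.5 kcal/mol of the barrier at ωB97M-V/def2-TZVP in eight of ten or more of these steps. This step's own sum, 88.8 kcal/mol, misses its barrier at ωB97M-V/def2-TZVP by 0.1 kcal/mol: within the allowance; with nothing added the two barriers lie 0.5 kcal/mol apart; this step is itself among the 79 steps counted.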